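`COC(=O)[C:3](C(C)=O)=[N+:6]=[N-:8].C[C:1]#[C:5]Br`

Notes for later on this one, worked from the drawings.

C3 is the diazo carbon of `COC(=O)[C:3](=[N+:6]=[N-:8])C(C)=O`. Besides the nitrogens it carries two groups, a methyl ester group and an acetyl group, and it has no hydrogen on it. Next to it stands N6, the central nitrogen with the formal plus charge, and beyond that N8, the terminal nitrogen with the formal minus charge. The other molecule, `C[C:1]#[C:5]Br`, is a short alkyne. C1 carries a methyl group, C5 carries bromine, and the triple bond C5-C1 joins them. Each alkyne carbon has exactly one substituent, and the two substituents differ, so the two ends of the alkyne can be told apart.

The step drawn here, read from left to right, is a 1,3-dipolar cycloaddition of a diazo compound to an alkyne.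

Now the drawn product, `COC(=O)[C@:3]1(C(C)=O)[N:6]=[N:8][C:1](C)=[C:5]1Br`. C3 is bonded to the bromine-bearing C5, and N8 is bonded to the methyl-bearing C1. C3-C5 and N8-C1 are the two bonds that form. The product ring has five atoms: C3, N6, N8, C1 and C5. C3-N6 drops to a single bond. C5-C1 is drawn as a double bond in the ring. C3 is now a ring carbon with four single bonds, and it still holds the ester and acetyl groups. C5 keeps its bromine and C1 keeps its methyl group.

What is open? Where along the path does the transition state lie? How high is it? Do C3-C5 and N8-C1 change together, or one after the other?

Conventions for these notes: unless something else is named, an energy here is an electronic energy at B3LYP-D3(BJ)/def2-SVP in the gas phase, and a barrier is counted from the complex of the two partners. By bond order is meant the Wiberg bond order in the IAO basis.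

Two distances are the ones to watch along the path, the gap between C3 and C5 and the gap between N8 and C1. Here are both gaps at a point on the climb, each with its bond order, and with the energy of the whole system beside them. 24% into the stretch of the path in which the bonds change, the electronic energy at B3LYP-D3(BJ)/def2-SVP in the gas phase stands at 22.5 kcal/mol above the complex of the two partners; C3-C5 is 2.41 Å long (bond order 0.17), N8-C1 is 2.28 Å long (0.20).

Next, the saddle point itself and its position. The transition state comes at 33% of the stretch of the path in which the bonds change. Judged by how far the bond changes have come, the transition state is early.

And its height? The calculation finds a 23.7 kcal/mol barrier in electronic energy above the complex of the two partners at B3LYP-D3(BJ)/def2-SVP in the gas phase. The same saddle point carries a 27.2 kcal/mol barrier in electronic energy above the complex of the two partners at ωB97M-V/def2-TZVP//B3LYP-D3(BJ)/def2-SVP in the gas phase.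

Now the same two gaps again, on the other side of the transition state, where the energy is worth reading next to them. 52% into the stretch of the path in which the bonds change, the electronic energy at B3LYP-D3(BJ)/def2-SVP in the gas phase stands at 18.3 kcal/mol above the complex of the two partners; C3-C5 is 2.09 Å long (bond order 0.51), N8-C1 is 1.98 Å long (0.55).

The point at 52% of that stretch is not the path's end: its energy stands 58.0 kcal/mol above the minimum at the product end of the path. The step comes with a -39.7 kcal/mol reaction energy in electronic energy between the minima at the two ends of the path at B3LYP-D3(BJ)/def2-SVP in the gas phase.

Do the two new bonds change one after the other? Along the path C3-C5 and N8-C1 change together.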